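The ring of atoms in which the bonds change comes first. I read it off the step as drawn: `Clc1ccc([N:1]=[N+:6]=[N-:7])cc1.CN(C)[CH:5]=[CH2:9]>>CN(C)[C@@H:5]1[N:7]=[N:6][N:1](c2ccc(Cl)cc2)[CH2:9]1`.

Three of its atoms belong to the azide: N1, N6 and N7. Two belong to the alkene: C5 and C9. At the saddle point these reacting atoms form a ring of five atoms. I check the substituents. N1 carries the chlorophenyl group. C5 carries the dimethylamino group. C9 is the methylene end. Two bonds form: N1-C9 and N7-C5. N1-N6 drops to a single bond. C9-C5 drops to a single bond. As drawn, from left to right, this step is a 1,3-dipolar cycloaddition of an azide to an alkene.

I settle the structures next. The saddle point and the minima on both sides were optimised at B3LYP-D3(BJ)/def2-SVP. Every other level I use is a single point on those geometries. Three questions are open. How high is the barrier at the level of the geometry? What does each other level give? How far does each of those numbers lie from the reference?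

I take the barriers now. Unless something else is named, barriers are counted from the separated molecules and given in electronic energy, in the gas phase, at B3LYP-D3(BJ)/def2-SVP. I begin at the geometry's own level, which has a 15.8 kcal/mol barrier in electronic energy above the separated molecules at B3LYP-D3(BJ)/def2-SVP in the gas phase. I keep the structures and go down my list of levels. The next entry brings a 19.2 kcal/mol barrier in electronic energy above the separated molecules at B3LYP-D3(BJ)/def2-TZVP//B3LYP-D3(BJ)/def2-SVP in the gas phase. I change the name of the method and find a 25.1 kcal/mol barrier in electronic energy above the separated molecules at M06-2X/def2-TZVP//B3LYP-D3(BJ)/def2-SVP in the gas phase. The entry after that gives a 22.6 kcal/mol barrier in electronic energy above the separated molecules at ωB97M-V/def2-TZVP//B3LYP-D3(BJ)/def2-SVP in the gas phase. The list closes with a 20.5 kcal/mol barrier in electronic energy above the separated molecules at ωB97X-D/def2-SVP//B3LYP-D3(BJ)/def2-SVP in the gas phase.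

Now the other end of the path. Where does the product lie against the reactants? I start again at the reference, with a reaction energy of -24.5 kcal/mol in electronic energy between the separate, relaxed molecules of the two sides at B3LYP-D3(BJ)/def2-SVP in the gas phase. The next entry has a reaction energy of -18.3 kcal/mol in electronic energy between the separate, relaxed molecules of the two sides at B3LYP-D3(BJ)/def2-TZVP//B3LYP-D3(BJ)/def2-SVP in the gas phase. Then I write down a reaction energy of -25.2 kcal/mol in electronic energy between the separate, relaxed molecules of the two sides at M06-2X/def2-TZVP//B3LYP-D3(BJ)/def2-SVP in the gas phase. The entry after that brings a reaction energy of -28.4 kcal/mol in electronic energy between the separate, relaxed molecules of the two sides at ωB97M-V/def2-TZVP//B3LYP-D3(BJ)/def2-SVP in the gas phase. The list closes with a reaction energy of -31.6 kcal/mol in electronic energy between the separate, relaxed molecules of the two sides at ωB97X-D/def2-SVP//B3LYP-D3(BJ)/def2-SVP in the gas phase.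

I go back to the barriers and take the shifts, in the same order. I start with the entry that keeps the method's name: with B3LYP-D3(BJ)/def2-SVP as the reference, B3LYP-D3(BJ)/def2-TZVP//B3LYP-D3(BJ)/def2-SVP gives a barrier, counted from the separated molecules, that is 3.4 kcal/mol higher, in electronic energy in the gas phase. I move on to the next entry: with B3LYP-D3(BJ)/def2-SVP as the reference, M06-2X/def2-TZVP//B3LYP-D3(BJ)/def2-SVP gives a barrier, counted from the separated molecules, that is 9.3 kcal/mol higher, in electronic energy in the gas phase. I note the one after it: with B3LYP-D3(BJ)/def2-SVP as the reference, ωB97M-V/def2-TZVP//B3LYP-D3(BJ)/def2-SVP gives a barrier, counted from the separated molecules, that is 6.8 kcal/mol higher, in electronic energy in the gas phase. One entry remains: with B3LYP-D3(BJ)/def2-SVP as the reference, ωB97X-D/def2-SVP//B3LYP-D3(BJ)/def2-SVP gives a barrier, counted from the separated molecules, that is 4.7 kcal/mol higher, in electronic energy in the gas phase.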